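In `CC(=O)[C:4]#[N+:1][O-:3].FC(F)(F)[C:5]#[CH:7]>>CC(=O)[c:4]1[n:1][o:3][c:5](C(F)(F)F)[cH:7]1` the bonds to be made are C4-C7 and O3-C5, and the bonds to be taken from triple to double are C4-N1 and C7-C5. The step drawn here, read from left to right, is a 1,3-dipolar cycloaddition of a nitrile oxide to an alkyne.

The nitrile oxide supplies a chain of three atoms, C4, N1 and O3. C4 is triply bonded to N1, and N1 is singly bonded to O3. N1 carries a formal positive charge and O3 a formal negative charge. C4 bears an acetyl group, attached through its carbonyl carbon, and it carries no hydrogen. The carbonyl oxygen and the methyl group of this acetyl group stand outside the list of changing bonds.

The alkyne, 3,3,3-trifluoropropyne, supplies two atoms, C5 and C7, joined by a triple bond. C5 bears the trifluoromethyl group, and C7 is the terminal carbon, with one hydrogen. The three carbon-fluorine bonds stand outside the list of changing bonds, as does the bond from C7 to its hydrogen.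

The reaction as drawn pairs the ends of the chain with the ends of the alkyne in one particular way. The carbon that bears the acetyl group, C4, bonds to the carbon that bears the hydrogen, C7. The oxygen, O3, bonds to the carbon that bears the trifluoromethyl group, C5. At the saddle point the reacting atoms form a ring of five atoms.

The product is an isoxazole, and what is new in it is a five-membered ring without formal charges, closed by the new bonds C4-C7 and O3-C5. In this ring C4 bears the acetyl group, C7 its hydrogen and C5 the trifluoromethyl group.

In this class two molecules meet at the saddle point; level, geometries and harmonic frequencies: B3LYP-D3(BJ)/def2-SVP; ideal gases, 298.15 K, 1 atm each; barriers count from the separated molecules. The Gibbs free energy of activation is the electronic barrier plus the changes in zero-point energy and thermal enthalpy, plus the entropy term, which is minus the temperature times the change in entropy. 5.0 kcal/mol in electronic energy, 17.1 kcal/mol in free energy: a correction of +12.1 kcal/mol. By itself the entropy term is +11.9 kcal/mol: two molecules that moved freely are one unit at the saddle point, and that motion is now vibration. 118 reactions counted for the class: a median correction of +13.4 kcal/mol, four in five between +11.8 kcal/mol and +15.2 kcal/mol; here it lies inside that range. For a further reaction of the class: its electronic barrier plus 13.4 kcal/mol, margin 1.8 kcal/mol: enough in at least four of five counted reactions. For this reaction the sum is 18.4 kcal/mol, the computed barrier 17.1 kcal/mol: a gap of 1.3 kcal/mol, inside the margin.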